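Which bonds must be made and broken in `C[S@:2](=[O:6])[CH2:1][CH2:9]c1cccc(Cl)c1>>C[S:2][OH:6].Clc1cccc([CH:9]=[CH2:1])c1`, and how high is the barrier of this step?

As drawn, from left to right, this step is a sulfoxide syn elimination.

The one bond to be made is H9-O6, and the two to be broken are H9-C9 and C1-S2. The reactant `C[S@:2](=[O:6])[CH2:1][CH2:9]c1cccc(Cl)c1` is a single molecule, and two molecules stand on the product side. It is a sulfoxide with a stereocentre at S2 as drawn: S2 carries a methyl group, a double bond to O6 and the methylene carbon C1. C1 is joined to C9, a second methylene carbon. C9 carries H9 and a benzene ring with a chlorine atom meta to the point of attachment. O6 and H9 are linked through S2, C1 and C9 within this one molecule. H9 passes from C9 to O6. C9-C1 rises to a double bond. The sulfenic acid `C[S:2][OH:6]` has S2 bonded to the methyl group and to O6 through a single bond, and O6 bears the former H9. The alkene `[CH2:1]=[CH:9]c1cccc(Cl)c1` is a styrene, with C1 as the methylene end and C9 on the ring.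

Each barrier stands above the reactant at its lowest located minimum; the barriers told here are electronic energies, all at B3LYP-D3(BJ)/def2-SVP; nothing was optimised in a solvent model: the gas-phase geometries are kept, and the energy in such a model is computed on them as they are. This step's barrier is 23.5 kcal/mol in the gas phase and 23.9 kcal/mol in a conductor-like polarizable continuum model of toluene; the shift with the change of medium is +0.4 kcal/mol. Across the 106 steps counted in this class, the shifts centre on a median of +1.1 kcal/mol, with eight of ten inside +0.4 kcal/mol to +1.6 kcal/mol; this step, itself counted, lies at the lower edge of that span. When a further step of the class is taken up, the class's rule gives that step's barrier in the conductor-like model of toluene as the one in the gas phase plus 1.1 kcal/mol, plus or minus 0.7 kcal/mol, the farthest that the span runs from its median; no error of a continuum model is in that margin, only the spread of the shift; more than half of the median shift is margin here (0.7 kcal/mol of 1.1 kcal/mol): the direction carries to a further step, the size much less so. With this step's own numbers the rule reads 23.5 kcal/mol plus 1.1 kcal/mol, or 24.6 kcal/mol, beside 23.9 kcal/mol computed in the conductor-like model of toluene; the gap, 0.7 kcal/mol, lies inside the margin; with nothing added the gap would be 0.4 kcal/mol: on this step the rule does worse than leaving the barrier as it is. B3LYP-D3(BJ)/def2-SVP puts this step's gas-phase barrier too low: on the same geometries ωB97M-V/def2-TZVP gives 33.8 kcal/mol.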